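Bonds to make and break, label by label, reading from `CC(=O)[C:2]#[N+:8][S-:7].C1C[C:3](=[O:9])C1>>CC(=O)[C:2]1=[N:8][S:7][C:3]2(CCC2)[O:9]1`: C2-O9 and S7-C3 are the two to make, and the breaking part lies in C2-N8 and O9-C3, whose atoms stay joined as drawn.

The step drawn here, read from left to right, is a 1,3-dipolar cycloaddition of a nitrile sulfide to a carbonyl group.

The nitrile sulfide is a short open chain. An acetyl group is attached through its carbonyl carbon to C2, C2 is triple-bonded to N8, and N8 is single-bonded to S7. The formal charges are drawn as plus on N8 and minus on S7. C2 has exactly two neighbours, the acetyl carbon and N8, and it carries no hydrogen. S7 is the end of the chain, with N8 as its one neighbour.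

The other molecule is cyclobutanone, a four-membered carbon ring with no formal charges. C3 is the ring's carbonyl carbon: it is double-bonded to O9 and joined to two ring methylene groups. Note that two carbonyl groups are present across the two molecules. The one that reacts is C3 and O9 in the cyclobutanone, and the acetyl carbonyl is drawn unchanged on both sides.

The pairing is easy to mix up, so for later: the carbon end of the chain, C2, takes the oxygen, O9, and the sulfur end, S7, takes the carbon, C3. O9-C3 drops to a single bond. C2-N8 is drawn triple on the left and double on the right. The nitrogen-sulfur bond is drawn single on both sides.

New in the product is a five-membered ring of C2, N8, S7, C3 and O9, and the formal charges are gone. C3 is now a spiro centre shared with the four-membered ring, bearing O9 and S7 beside its two methylene groups. C2 bears the acetyl group, O9 and N8.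

In this class two molecules meet at the saddle point; level, geometries and harmonic frequencies: B3LYP-D3(BJ)/def2-SVP; ideal gases, 298.15 K, 1 atm each; barriers count from the separated molecules. The Gibbs free energy of activation is the electronic barrier plus the changes in zero-point energy and thermal enthalpy, plus the entropy term, which is minus the temperature times the change in entropy. This reaction's barrier: 4.2 kcal/mol in electronic energy, 19.4 kcal/mol in free energy; the correction is +15.2 kcal/mol. By itself the entropy term is +14.5 kcal/mol: two molecules that moved freely are one unit at the saddle point, and that motion is now vibration. In the 42 reactions counted for this class the median correction is +13.8 kcal/mol, four in five from +12.3 kcal/mol to +15.1 kcal/mol; here it lies over that range. For a further reaction of the class: its electronic barrier plus 13.8 kcal/mol, margin 1.5 kcal/mol: enough in at least four of five counted reactions. Here: 18.0 kcal/mol by the sum, 19.4 kcal/mol by the calculation: 1.4 kcal/mol apart, inside the margin; the margin is the longer of that range's two sides from the median, so a reaction beyond the end nearer the median can still lie inside it.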